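Which bonds have to be made and broken when you read `CO[C@@:6]1(C)[CH2:2][C:5](=O)[CH2:8]1>>CO[C:6](C)=[CH2:8].O=[C:5]=[CH2:2]` from left to right? As drawn, from left to right, this step is a [2+2] cycloreversion of a cyclobutanone to a ketene and an alkene. Start with what is lost: C2-C6 breaks, and C8-C5 breaks. What is new on the right? Two double bonds: C2-C5 rises to a double bond, and C6-C8 rises to a double bond. What do you have on the left? One molecule, a ketone whose carbonyl group stands in a four-membered carbon ring. Now look at the reacting atoms. C5 is the carbonyl carbon, C2 and C8 are methylene carbons, and C6 bears a methoxy group and a methyl group. And on the right? Two molecules. The ketene is made up of C2, C5 and the carbonyl oxygen on C5. The alkene has C8 as its methylene end and C6 as its other end, and the methoxy group makes it an enol ether.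

Throughout this class one molecule becomes two; both reaction energies are differences between the separate, relaxed molecules of the two sides, product side less reactant side; the level is B3LYP-D3(BJ)/def2-SVP in the gas phase, for geometries and harmonic frequencies too. This step has an electronic reaction energy of 20.7 kcal/mol; with zero-point energy it stands at 16.5 kcal/mol: a correction of -4.2 kcal/mol. The correction is a change in zero-point energy, the energy that every vibration keeps even at absolute zero: two molecules made from one have fewer vibrations together than the one had. Leaving the class aside and counting all 8,144 computed steps in which one molecule becomes two, none larger than 24 non-hydrogen atoms, the correction has a median of -3.8 kcal/mol, and four in five lie between -5.0 kcal/mol and -2.4 kcal/mol; so a step of no known class is estimated by its electronic reaction energy less 3.8 kcal/mol, with 1.4 kcal/mol as the margin. Counting this class alone, 53 steps give a median correction of -4.6 kcal/mol, four in five between -5.0 kcal/mol and -4.4 kcal/mol; the step told here stands over that range. The finer rule puts the reaction energy with zero-point energy of a further step of the class at its electronic reaction energy less 4.6 kcal/mol, margin 0.4 kcal/mol, as far as that range reaches from the median; neither margin says how accurate a reaction energy is at this level: each measures the spread of the correction. The coarser rule, worked on this step, gives 16.9 kcal/mol where the calculation has 16.5 kcal/mol: 0.4 kcal/mol apart, inside the coarser rule's margin of 1.4 kcal/mol. With the class's median instead, 20.7 kcal/mol less 4.6 kcal/mol makes 16.1 kcal/mol, 0.4 kcal/mol away from the computed 16.5 kcal/mol, inside the class's margin of 0.4 kcal/mol; the two estimates are equally close; a step beyond the end of the class's range that lies nearer the median can still lie inside the class's margin, which is that range's longer side.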